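Two bonds to track in `C1(CCCCC1)NC(=O)c1nn(c(-n2c(cc[c:7]2[Cl:1])Cl)c1C)-c1cc(Cl)c(cc1)Cl.[c:2]1(ccc(cc1)F)[O-:5]>>Clc1cc[c:7](n1-c1c(c(C(NC2CCCCC2)=O)nn1-c1cc(c(Cl)cc1)Cl)C)[O:5][c:2]1ccc(F)cc1.[Cl-:1]`: C7-O5 and C7-Cl1. C7-O5 is the new bond and C7-Cl1 breaks. In the substrate, C7 belongs to a five-membered ring and is bonded to the ring nitrogen. The other carbon next to that nitrogen bears a chlorine as well, and it keeps that chlorine in the product. O5 carries the negative charge in the 4-fluorophenoxide, and the product side has that formal charge on chloride. O5 is bonded to C2 in both the reactant and the product.

The change drawn is an attack of an anion at a halogen-bearing aromatic carbon.

What I want pinned down: how high is the saddle point of this step? Which kind of energy does that height refer to? And where does the count begin?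

For these notes, numbers mean gas-phase electronic energy, measured from the separated molecules, unless said otherwise. Behind both geometries and energies stands OrbMol v2 (a neural network potential).

The default number for this step: it has a 4.8 kcal/mol barrier, in electronic energy, above the isolated molecules. The path began from one starting conformer.

Next question: what happens to this height once bare electronic energy gives way to free energy? Treating low modes after Grimme means that each vibration's entropy is placed between that of a harmonic oscillator and that of a free rotor, closer to the rotor the softer the vibration, while zero-point energy and enthalpy stay harmonic. The same saddle point now carries an 18.0 kcal/mol barrier, in free energy (298 K and 1 atm, Grimme's treatment of low modes), above the isolated molecules. As a shift, free energy in place of electronic energy lifts the barrier from the isolated molecules by 13.2 kcal/mol.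

Now the other choice, the place where the count begins. The two molecules can be taken as apart, or as in contact in a single minimum. Counting from contact, this step has a 20.4 kcal/mol barrier, in electronic energy, above the complex of both partners. From the two partners' complex the electronic barrier is 15.6 kcal/mol higher than from the isolated molecules. Beside it I note a 20.4 kcal/mol barrier, in free energy, above the complex of the two partners.

And where does the step lead? It has a reaction energy of -28.9 kcal/mol, in electronic energy, from start to end of the path, with the products together as one complex (a count from the complex of the reactants, not from the separate molecules). The potential imitates ωB97M-V with def2-TZVPD. The energy of the saddle point was lowered by three tenths of a kcal/mol, a correction fitted to DFT on related steps.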